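We start with the groups on the board, reading the step as drawn: `C[C:1](C)=[C:8]=O.CCC(C)=[C:4]=[O:5]>>CC/C(C)=[C:4]1/[C:1](C)(C)[C:8](=O)[O:5]1`. In the left-hand molecule, C1 carries two methyl groups and is doubly bonded to C8, and C8 is doubly bonded to an unlabelled oxygen. In the right-hand molecule, C4 sits in the middle of its chain, doubly bonded to O5 on one side and on the other to a carbon that carries one methyl group and one ethyl group. Neither C1 nor C4 carries a hydrogen.

The step drawn here, read from left to right, is a [2+2] cycloaddition of two ketenes to a 4-alkylidene beta-lactone (the diketene type).

Let us read the right-hand side the same way. The drawn product has a four-membered ring. Walking round it we meet C4, C1, C8 and O5. C1 and C8 come from the left-hand molecule and C4 and O5 from the right-hand one, so each molecule gives two ring atoms. C1 keeps its two methyl groups, C8 keeps its outer oxygen as a carbonyl, and C4 keeps its double bond to the carbon with the methyl and ethyl groups. Two bonds form, C1-C4 and C8-O5. C1-C8 drops to a single bond, and C4-O5 drops to a single bond.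

What would one predict with only these drawings in hand? From the structures one would expect C1 to be the nucleophilic end of its ketene. The forecaster reasoned that C4 would be the electrophilic carbon of the other ketene and that O5 would be the nucleophilic end of its carbonyl. C1-C4 would then pair a nucleophilic carbon with an electrophilic one, and O5 would close onto the carbonyl carbon C8. The forecaster concluded that two bonds of such opposite polarity could hardly form in synchrony. It expected C1-C4 to form first and a zwitterion-like arrangement to build up. O5 should then swing in and close the ring on C8. That sequence would give a path through a single transition state in two recognizable stages. The forecaster pictured C8-O5 as still long at that transition state. It concluded that the transition state would sit at a central position since only one bond would be partly made. The forecaster reasoned that fully substituted ketenes should dimerise thermally but slowly, and it guessed a barrier from that.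

Now we walk the path, and we fix our terms before the numbers come. What follows is electronic energy at B3LYP-D3(BJ)/def2-SVP in the gas phase wherever nothing else is named, with each barrier counted from the complex of the two partners. The bond orders are of Wiberg's kind, in the IAO basis.

The stretch to watch is the one where the bonds change, and the two distances to put on the board are C1-C4 and C8-O5. Where do those atoms stand near its start? At 1% of the stretch of the path in which the bonds change the electronic energy at B3LYP-D3(BJ)/def2-SVP in the gas phase is 15.1 kcal/mol above the complex of the two partners, with C1-C4 at 2.49 Å (bond order 0.09), C8-O5 at 2.74 Å (0.02).

Next we go looking for the top of the climb. Where on the stretch does it stand? The transition state lies at 37% of the stretch of the path in which the bonds change. On its position, the blind forecast that the transition state would be central does not hold: judged by how far the bond changes have come, the transition state is early. How high is that top? The climb comes out as a barrier of 27.3 kcal/mol in electronic energy above the complex of the two partners at B3LYP-D3(BJ)/def2-SVP in the gas phase. Beside it stands a barrier of 27.3 kcal/mol in electronic energy above the complex of the two partners at ωB97M-V/def2-TZVP//B3LYP-D3(BJ)/def2-SVP in the gas phase. The blind forecast of 25.0 kcal/mol for the barrier in electronic energy above the complex of the two partners at B3LYP-D3(BJ)/def2-SVP in the gas phase came out 2.3 kcal/mol too low.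

Now to the two new bonds at that top. Do they change together or one after the other? At the transition state, C1-C4 is further along than C8-O5. C1-C4 is half changed at 31% of the stretch of the path in which the bonds change. C8-O5 is half changed at 66% of that stretch. Taking the sequence, the blind forecast that C1-C4 would change before C8-O5 along the path holds: along the path C8-O5 lags behind C1-C4. The forecast that the path would run in two stages does not hold: the path has a single stage.

One stop remains on our board, with the same two bonds to read. At 98% of the stretch of the path in which the bonds change the electronic energy at B3LYP-D3(BJ)/def2-SVP in the gas phase is 4.5 kcal/mol below the complex of the two partners, with C1-C4 at 1.52 Å (bond order 0.94), C8-O5 at 1.42 Å (0.93). The point at 98% of that stretch is not the path's end: its energy stands 24.7 kcal/mol above the minimum at the product end of the path. The calculation gives a -29.2 kcal/mol reaction energy in electronic energy between the minima at the two ends of the path at B3LYP-D3(BJ)/def2-SVP in the gas phase.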